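`c1ccc([C:7]([CH:4]=[C:9]=[O:6])=[O:1])cc1.CCO[C:2]#[CH:5]`

Before anything else, look at what sits on the reacting atoms. In the ketene, C7 carries a phenyl ring and the carbonyl oxygen O1. C7 is bonded to C4, which bears one hydrogen, and C4 is bonded to C9, the central ketene carbon, doubly bound to O6. On the alkyne, C2 carries the ethoxy group, and C5 is the terminal carbon with its one hydrogen.

Here is the step you are looking at: `c1ccc([C:7]([CH:4]=[C:9]=[O:6])=[O:1])cc1.CCO[C:2]#[CH:5]>>CCO[c:2]1[o:1][c:7](-c2ccccc2)[cH:4][c:9](=[O:6])[cH:5]1`. The step drawn here, read from left to right, is a [4+2] cycloaddition of an alpha-oxoketene with an alkyne to a 4H-pyran-4-one. Two bonds form, O1-C2 and C9-C5. The product has a six-membered ring.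

What would you expect from these structures alone? The forecaster reasoned that the central ketene carbon C9 should be strongly electrophilic. It reasoned that the carbonyl on C7 would pull still more density out of the ketene. The forecaster expected the ethoxy group to push density through its oxygen onto C5 and to leave C2 positively polarized. So the natural first contact should be C5 attacking C9, with negative charge building on O6 and the acyl system. The forecaster pictured O1 then swinging onto C2 to close the ring, so C9-C5 would change before O1-C2. It concluded that the path would pass one barrier but run in two recognizable stages. The forecaster reasoned that partners so well matched in polarity should meet at an early transition state, and that the same match should also settle the height of the barrier above the complex.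

Now turn to the calculation and walk the path from the reactant end. For the numbers to come, unless something else is named, an energy here is an electronic energy at B3LYP-D3(BJ)/def2-SVP in the gas phase, and a barrier is counted from the complex of the two partners. By bond order is meant the Wiberg bond order in the IAO basis, by charge the IAO charge. Keep your eye on O1 and C2, and on C9 and C5. At 1% of the stretch of the path in which the bonds change the electronic energy at B3LYP-D3(BJ)/def2-SVP in the gas phase is 8.0 kcal/mol above the complex of the two partners, with O1-C2 at 2.74 Å (bond order 0.01), C9-C5 at 2.47 Å (0.11).

Where does the transition state lie? The transition state comes at 15% of the stretch of the path in which the bonds change. The blind forecast that the transition state would be early holds: judged by how far the bond changes have come, the transition state is early.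

How high is that point? In the calculation, the climb comes out as a 9.3 kcal/mol barrier in electronic energy above the complex of the two partners at B3LYP-D3(BJ)/def2-SVP in the gas phase. Beside it stands a 13.9 kcal/mol barrier in electronic energy above the complex of the two partners at ωB97M-V/def2-TZVP//B3LYP-D3(BJ)/def2-SVP in the gas phase. For the height, the blind forecast of 11.0 kcal/mol for the barrier in electronic energy above the complex of the two partners at B3LYP-D3(BJ)/def2-SVP in the gas phase lies 1.7 kcal/mol over the calculated value and counts as a hit.

Do the two new bonds change together or one after the other? At the transition state, O1-C2 is less advanced than C9-C5. C9-C5 is half changed at 29% of the stretch of the path in which the bonds change, and O1-C2 is half changed at 74% of that stretch. As for the sequence, the blind forecast that C9-C5 would change before O1-C2 along the path holds: along the path O1-C2 lags behind C9-C5. The forecast that the path would run in two stages does not hold: the path has a single stage.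

Look once more at O1-C2 and C9-C5. At 49% of the stretch of the path in which the bonds change the electronic energy at B3LYP-D3(BJ)/def2-SVP in the gas phase is 2.8 kcal/mol above the complex of the two partners, with O1-C2 at 2.40 Å (bond order 0.15), C9-C5 at 1.59 Å (0.81). The point at 49% of that stretch is not the path's end: its energy stands 69.7 kcal/mol above the minimum at the product end of the path. The calculation gives a reaction energy of -66.9 kcal/mol in electronic energy between the minima at the two ends of the path at B3LYP-D3(BJ)/def2-SVP in the gas phase.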